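The bonds to make and break carry their atom labels in `CC(=O)[N-:9]/[N+:7](C)=[N:3]/C.C/[CH:6]=[CH:4]/C>>CC(=O)[N:9]1[N:7](C)[N:3](C)[C@@H:6](C)[C@@H:4]1C`. The step drawn here, read from left to right, is a 1,3-dipolar cycloaddition of an azimine to an alkene.

Two bonds have to be made, N3-C6 and N9-C4, and none breaks outright as drawn. N3-N7 drops to a single bond, and C6-C4 drops to a single bond. The azimine is a chain of three nitrogens. N9 at one end carries the formal negative charge and an acetyl group; N7 in the middle carries the formal positive charge and a methyl group; N3 at the other end carries a methyl group and is double-bonded to N7. In the alkene, C6 and C4 each hold one hydrogen and one methyl group, and the two methyl groups are drawn trans across the double bond. In the product, N9, N7, N3, C6 and C4 make up a five-membered ring. Neither formal charge remains there. C6 and C4 are stereocentres in the product, each with its hydrogen and methyl group.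

Every barrier is taken from the separated molecules; the structures are the gas-phase ones throughout, and a solvent model is laid on them in single-point calculations; one level serves throughout, B3LYP-D3(BJ)/def2-SVP, and the energies are electronic. For this step the calculation gives a barrier of 3.9 kcal/mol in the gas phase and of 5.9 kcal/mol in a conductor-like polarizable continuum model of toluene, and the shift is +2.0 kcal/mol. Looking at all 203 counted steps of this class, the shift of the barrier has +2.3 kcal/mol as its median and +1.0 kcal/mol to +3.5 kcal/mol as the span of eight in ten; this step is one of the counted; it lies within that span. As for a further step of this class, the class's rule gives that step's barrier in the conductor-like model of toluene as the one in the gas phase plus 2.3 kcal/mol, the margin being 1.3 kcal/mol, the span's greatest distance from the median; the margin speaks of the shift alone and leaves open whether the continuum model is right; the margin of this class is larger than half of its median shift (1.3 kcal/mol against 2.3 kcal/mol): in eight of ten counted steps the barrier shifts the same way, by +1.0 kcal/mol at one end and +3.5 kcal/mol at the other. On the present step 3.9 kcal/mol plus 2.3 kcal/mol comes out at 6.2 kcal/mol; in the conductor-like model of toluene the calculation finds 5.9 kcal/mol, so that 0.3 kcal/mol lies between the two, inside the margin; the barrier in the gas phase, left as it is, lies 2.0 kcal/mol from the value computed in the conductor-like model of toluene. With the geometries unchanged, a better level, ωB97M-V/def2-TZVP, gives this step a gas-phase barrier of 11.0 kcal/mol.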